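In `CCC(=O)/[CH:9]=[CH:5]/[CH2:2][S@:6](C)=[O:8]>>CCC(=O)[C@@H:9]([CH:5]=[CH2:2])[O:8][S:6]C`, the bond C9-O8 has to be made and the bond C2-S6 has to be broken. As drawn, from left to right, this step is a [2,3]-sigmatropic rearrangement of an allylic sulfoxide or selenoxide (the Mislow-Evans type). The reactant is an ethyl ketone whose carbonyl carbon is joined to C9, one end of the trans double bond C9-C5. The other end, C5, carries the methylene carbon C2. C2 is bonded to the sulfoxide sulfur S6, a stereocentre that also bears a methyl group and the oxygen O8. The new bond C9-O8 makes C9 a stereocentre bearing hydrogen, the carbonyl carbon, C5 and O8. C9-C5 drops to a single bond and C5-C2 rises to a double bond, and the product has a terminal vinyl group on C9. S6-O8 drops to a single bond, and the product is a sulfenate ester with the methyl group on S6. At the saddle point the reacting atoms form a ring of five atoms, and the transition state is s-cis: the non-reacting carbonyl group on C9 has its oxygen on the same side of its bond to C9 as the double bond C9-C5. Barriers are told in electronic energy, at B3LYP-D3(BJ)/def2-SVP; as its zero a barrier has the reactant at its lowest located minimum; the geometries are those optimised in the gas phase, and a solvent model enters by single-point energies on them. This step's barrier is 13.5 kcal/mol in the gas phase and 16.3 kcal/mol in a conductor-like polarizable continuum model of acetonitrile: a change of +2.8 kcal/mol. Looking at all 157 counted steps of this class, the median shift of the barrier is +2.8 kcal/mol; eight of ten lie between +1.9 kcal/mol and +3.4 kcal/mol; this step is one of the counted; it lies within that span. As for a further step of this class, the barrier in the gas phase plus 2.8 kcal/mol serves as the estimate of the one in the conductor-like model of acetonitrile, plus or minus 0.9 kcal/mol (so far does the span reach from its median); such a margin leaves the continuum model's own error aside. Put to this step, the rule gives 13.5 kcal/mol plus 2.8 kcal/mol, or 16.3 kcal/mol: to the tenth the barrier computed in the conductor-like model of acetonitrile; without the 2.8 kcal/mol of the rule the gap is 2.8 kcal/mol. With the geometries unchanged, a better level, ωB97M-V/def2-TZVP, gives this step a gas-phase barrier of 27.7 kcal/mol.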